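`N[N:6]1CO[CH2:5][O:8][CH2:4]1`

The forecaster thought first of a four-center exchange, in which N6 would trade C4 for C5 while O8 would trade C5 for C4. The drawn structures set the frame. The reactant `N[N:6]1CO[CH2:5][O:8][CH2:4]1` is a six-membered ring that holds N6, two oxygen atoms and three methylene carbons, and N6 carries an amino group outside the ring. The products are the four-membered ring `N[N:6]1CO[CH2:5]1` and the separate molecule `[O:8]=[CH2:4]`. Between these pictures C5-N6 forms, C5-O8 breaks and C4-N6 breaks, and the four reacting atoms N6, C4, O8 and C5 make up a ring of four atoms at the saddle point.

The forecaster reasoned that the groups at hand would give only limited help. It thought that the amino substituent should make N6 a fairly good nucleophile toward C5. It reasoned that the other ring oxygen on C5 could support developing positive character there, so that the cleavage of C5-O8 should be eased. Against this, the forecaster held that a small ring with two heteroatoms would be a costly product and that the step should be clearly uphill. The forecaster concluded that an uphill four-center step should have a high barrier and a late transition state. It expected the new C5-N6 contact to be already quite short there, and it expected C5-O8 to be substantially stretched.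

The geometry comes before the energies. The calculation places C5-N6 at 1.99 Å and C5-O8 at 2.27 Å and C4-N6 at 1.55 Å at the transition state. For the electronic side of the same picture, charges are IAO charges and bond orders are Wiberg bond orders in the IAO basis, at B3LYP-D3(BJ)/def2-SVP on the data set's geometries. The calculation gives C5-N6 with a bond order of 0.43 at the transition state and C5-O8 with a bond order of 0.31. For the second breaking bond and the emerging carbonyl it gives C4-N6 with a bond order of 0.82 and C4-O8 with a bond order of 1.21. The two breaking bonds can be set side by side: the bond order of C4-N6 at the transition state, 0.82, is larger than that of C5-O8, 0.31. Expressed as shares of each bond's change, C5-N6 has made 44% of its change in bond order at the transition state, C5-O8 has made 67% of its change in bond order, and C4-N6 has made 19% of its change in bond order. As an average, the three forming and breaking bonds have made 43% of their change in bond order on average. The charges that the calculation assigns include O8 with a charge of -0.63 e and C5 with a charge of 0.07 e.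

The question of height remains, and a convention is needed for it: what follows is electronic energy at B3LYP-D3/TZVP in the gas phase wherever nothing else is named, with each barrier counted from the reactant as the data set optimised it on its own. The energies are the RGD1 data set's own, at B3LYP-D3/TZVP; the set assigned the saddle point to this reaction with a trained classifier and reports no path followed from it at a DFT level; bond orders and charges are ours, at B3LYP-D3(BJ)/def2-SVP on the data set's geometries. The calculation gives an 82.9 kcal/mol barrier in electronic energy at B3LYP-D3/TZVP in the gas phase (above the reactant as the data set optimised it on its own). For the balance between the two sides it gives a reaction energy of 40.3 kcal/mol in electronic energy at B3LYP-D3/TZVP in the gas phase (between the molecules of the two sides, each as the data set optimised it on its own). The back reaction, in which the two products recombine, has by the calculation a 42.6 kcal/mol reverse barrier in electronic energy at B3LYP-D3/TZVP in the gas phase (above the separate products, each as the data set optimised it on its own).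

The verdicts can now be taken item by item. On the height of the saddle point: the blind forecast of 54.0 kcal/mol for the barrier in electronic energy at B3LYP-D3/TZVP in the gas phase (above the reactant as the data set optimised it on its own) came out 28.9 kcal/mol too low. On the forming bond: the blind forecast of 1.95 Å for C5-N6 at the transition state came out 0.04 Å too short, which counts as a hit. On the breaking bond at the same carbon: the forecast of 2.00 Å for C5-O8 came out 0.27 Å too short. On the character of the saddle point: the blind forecast that the transition state would be late does not hold: this is a central transition state.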